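Both carbons of the triple bond carry one methyl group each, and the boron on the other partner carries a hydrogen and two ring oxygens: `C[C:8]#[C:3]C.c1ccc2c(c1)O[BH:9]O2>>C/[C:8](=[CH:3]\C)[B:9]1Oc2ccccc2O1`. The step drawn here, read from left to right, is a hydroboration of an alkyne by a free monomeric borane, boron and hydrogen adding to one side over four centres.

Taken one at a time, the partners are simple to read. The alkyne `C[C:8]#[C:3]C` is a straight carbon chain with the triple bond in the middle, between C8 and C3. Its two ends bear the same group, so the molecule reads the same from either end, and the labels serve to tell the two alkyne carbons apart in the product. The borane `[BH:9]1Oc2ccccc2O1` has B9 in a five-membered ring made up of B9, two oxygen atoms and two neighbouring carbons of a benzene ring. The two oxygens flank B9, and each of them is joined to the benzene ring. The third bond at B9 goes to H9.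

So, around the atoms that react, the drawing shows a methyl group on C8, a methyl group on C3, and an oxygen on each side of B9. No other group stands on any of them.

Now the bond changes. Two bonds form: C8-B9 joins the boron to one alkyne carbon, and C3-H9 puts the hydrogen on the other alkyne carbon. One bond breaks: B9-H9, as the hydrogen leaves the boron in the same step. C8-C3 is drawn triple in the alkyne and double in the product.

The product `C/[CH:3]=[C:8](\C)[B:9]1Oc2ccccc2O1` is a single molecule holding every atom of both partners; nothing is lost. C8 bears its methyl group and B9, and C3 bears its methyl group and the former H9. As drawn, B9 and H9 stand cis across the double bond, and so do the two methyl groups. B9 has three bonds on both sides of the arrow, with C8 in the place of H9, and it keeps both oxygens. The five-membered ring and the benzene ring come through unchanged.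

Energies are electronic, at B3LYP-D3(BJ)/def2-SVP in the gas phase, counted from the complex of the two partners; how far a bond has come means the share made of its change in Wiberg bond order between the path's two ends. 32.5 kcal/mol up to the saddle point, -41.0 kcal/mol from end to end of the path. At the saddle point C8-B9 measures 1.68 Å (bond order 0.61), C3-H9 measures 1.65 Å (bond order 0.20) and B9-H9 measures 1.27 Å (bond order 0.64). The 92 steps of its class, computed alike, have a median of 28% for how far the three forming and breaking bonds have come at the saddle point, and eight of ten lie between 21% and 34%; here it is 38% on the mean: this step lies over the upper end of that span. These steps split at their median reaction energy, -48.9 kcal/mol: the more downhill half has its saddle points at a median of 26%, the other half at 29%: 3 points apart, the more downhill half the less far along, but step by step the tie is weak (a correlation of +0.27 between reaction energy and progress; under +0.50): in this class the two halves do not part clearly; this step is of the less downhill half. Its class beside two others computed alike, in the order of their median reaction energies; each gives that median and the median of how far the bonds have come at the saddle points: this step's class, 92 steps: -48.9 kcal/mol, 28%; a 1,3-dipolar cycloaddition of an azimine to an alkene, 227 steps: -29.2 kcal/mol, 38%; an ester pyrolysis (syn elimination of an acid from a carboxylic or carbonic ester), 220 steps: +8.8 kcal/mol, 53%. In this step's class the bonds have come within 7 points of the class's median in eight of ten or more of the steps: so much to allow for on a next step of the class.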